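I begin with what the two paths share. They leave from one molecule, `C/C(c1ccncc1)=[C:1]1\[CH2:4][C:8](=O)[O:2]1`. I read it atom by atom. The molecule holds a four-membered ring with one oxygen in it. Going round that ring I meet C1, C4, C8 and O2, and then C1 again. C8 carries a carbonyl oxygen outside the ring. C1 carries a double bond to a carbon outside the ring, and that carbon holds a methyl group and a pyridine ring. The ring offers four bonds. Each path breaks two of them, and the two pairs have no bond in common. Each path leaves two fragments. That is the common ground.

Now the fork. I write out the loss of a ketene: `C/C(c1ccncc1)=[C:1]1\[CH2:4][C:8](=O)[O:2]1>>CC(c1ccncc1)=[C:1]=[O:2].O=[C:8]=[CH2:4]`. On this path C4-C1 breaks and C8-O2 breaks. C4-C8 rises to a double bond and O2-C1 rises to a double bond. The two fragments are `CC(=C=O)c1ccncc1` and `C=C=O`.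

I write out the loss of carbon dioxide: `C/C(c1ccncc1)=[C:1]1\[CH2:4][C:8](=O)[O:2]1>>CC(c1ccncc1)=[C:1]=[CH2:4].O=[C:8]=[O:2]`. On this path C4-C8 breaks and O2-C1 breaks. C4-C1 rises to a double bond and C8-O2 rises to a double bond. The two fragments are `C=C=C(C)c1ccncc1` and `O=C=O`. The bonds that break on one path stay in place on the other.

I have three questions. How far has each breaking bond come at each transition state? How high is each barrier? Where does the charge sit at the two saddle points? I leave them open and take them in turn.

I go to the saddle points, and I fix my terms there: by bond order is meant the Wiberg bond order in the IAO basis, by charge the IAO charge, at B3LYP-D3(BJ)/def2-SVP. On the ketene path two ring bonds are breaking. Which has come further? C8-O2 is further along than C4-C1 at the transition state of the loss of a ketene path. I put the same question to the carbon dioxide path. O2-C1 is further along than C4-C8 at the transition state of the loss of carbon dioxide path. I note both and move on.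

Now the heights. Barriers are counted from the reactant at its lowest located minimum; unless something else is named they are given in electronic energy, in the gas phase, at ωB97M-V/def2-TZVP//B3LYP-D3(BJ)/def2-SVP. What does the calculation give for the two paths? From the loss of a ketene path to the loss of carbon dioxide path the barrier in electronic energy above the reactant at its lowest located minimum at ωB97M-V/def2-TZVP//B3LYP-D3(BJ)/def2-SVP in the gas phase goes up by 5.0 kcal/mol, from 48.8 kcal/mol to 53.8 kcal/mol. That settles the verdict: the loss of a ketene path is favoured over the loss of carbon dioxide path, of the paths computed. I also want the pair from the geometry level itself. The barrier in electronic energy above the reactant at its lowest located minimum at B3LYP-D3(BJ)/def2-SVP in the gas phase on the loss of a ketene path, 46.5 kcal/mol, is lower than that on the loss of carbon dioxide path, 49.7 kcal/mol.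

How do the separated fragments sit against the reactant? The reaction energy in electronic energy between the separate, relaxed molecules of the two sides at ωB97M-V/def2-TZVP//B3LYP-D3(BJ)/def2-SVP in the gas phase on the loss of a ketene path, 27.9 kcal/mol, is higher than that on the loss of carbon dioxide path, 0.1 kcal/mol.

Back to the saddle points, side by side. The two paths are about the same in the mean share of their change in bond order that the two breaking bonds have made and the charge on O2, all at the transition state. I look next at how evenly each path moves its two breaking bonds. The synchronicity at the transition state of the loss of carbon dioxide path, 0.66, is larger than that at the transition state of the loss of a ketene path, 0.47.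

Now the ring atoms, one at a time. C8 stays bound to C4 on the ketene path and to O2 on the carbon dioxide path. What charge does it carry? The charge on C8 at the transition state of the loss of carbon dioxide path, 0.59 e, is more positive than that at the transition state of the loss of a ketene path, 0.56 e.

Then C1. It stays bound to O2 on the ketene path and to C4 on the carbon dioxide path. What charge does it carry? The charge on C1 at the transition state of the loss of a ketene path, 0.28 e, is more positive than that at the transition state of the loss of carbon dioxide path, 0.22 e.

That leaves C4. It stays bound to C8 on the ketene path and to C1 on the carbon dioxide path. What charge does it carry? The charge on C4 at the transition state of the loss of carbon dioxide path, -0.39 e, is more negative than that at the transition state of the loss of a ketene path, -0.34 e.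

Does the barrier go along with the charge on C4?

In this pair the lower barrier in electronic energy above the reactant at its lowest located minimum at ωB97M-V/def2-TZVP//B3LYP-D3(BJ)/def2-SVP in the gas phase goes with the less negative charge on C4 at the transition state.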